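`NN(O)/[C:1](=[CH:6]\[NH2:9])[NH2:7]`

Let us start with what has to be made and what has to be broken. H7-H6 forms; C6-H6 breaks, and N7-H7 breaks. We draw the starting molecule, `NN(O)/[C:1](=[CH:6]\[NH2:9])[NH2:7]`, and find the two hydrogens that leave. H6 sits on C6, the alkene carbon that also bears the amino nitrogen N9. H7 sits on N7, the amino nitrogen on C1. C1 also carries the nitrogen with the hydroxyl group and a further amino group, and that part is drawn the same on both sides of the arrow.

Now the product side. The two hydrogens leave as `[H][H]`, and what remains is `[H]/[N:7]=[C:1](\N(N)O)[C-:6]=[NH2+:9]`. In that drawing C1-C6 drops to a single bond, while C1-N7 rises to a double bond and N9-C6 rises to a double bond. C6 is drawn with a formal negative charge and N9 with a formal positive one. At the saddle point the reacting atoms form a ring of five atoms: H7, N7, C1, C6 and H6.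

We have one set of structures, the saddle point and the minima on both sides of it, all optimised at B3LYP-D3(BJ)/def2-SVP in the gas phase. Every other level is a single point on those structures. What do we want to know? How high is the climb at the level that gave the structures? What do the other levels say for this same saddle point? And how many kilocalories lie between them?

One convention goes on the board before any value does: energies are given in electronic energy at B3LYP-D3(BJ)/def2-SVP in the gas phase, unless something else is named, and a barrier is counted from the minimum at the reactant end of the path.

We take the barriers one level after another, and the calculation gives this result: keeping the structures of the saddle point and of the minima on both sides as B3LYP-D3(BJ)/def2-SVP gave them, the barrier in electronic energy above the minimum at the reactant end of the path in the gas phase is 74.5 kcal/mol at B3LYP-D3(BJ)/def2-SVP, 75.2 kcal/mol at B3LYP/def2-SVP, 82.3 kcal/mol at M06-2X/def2-TZVP and 79.9 kcal/mol at ωB97M-V/def2-TZVP.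

Next the energy of the step itself, from one end of the path to the other. At the level of the structures the calculation gives a reaction energy of 53.5 kcal/mol in electronic energy between the minima at the two ends of the path at B3LYP-D3(BJ)/def2-SVP in the gas phase. The next level in our order gives a reaction energy of 52.7 kcal/mol in electronic energy between the minima at the two ends of the path at B3LYP/def2-SVP//B3LYP-D3(BJ)/def2-SVP in the gas phase. Then the calculation gives a reaction energy of 56.1 kcal/mol in electronic energy between the minima at the two ends of the path at M06-2X/def2-TZVP//B3LYP-D3(BJ)/def2-SVP in the gas phase. The fourth level gives a reaction energy of 53.9 kcal/mol in electronic energy between the minima at the two ends of the path at ωB97M-V/def2-TZVP//B3LYP-D3(BJ)/def2-SVP in the gas phase.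

Now the shifts of the barrier, in the same order of levels. Set against B3LYP-D3(BJ)/def2-SVP, B3LYP/def2-SVP//B3LYP-D3(BJ)/def2-SVP moves the barrier, counted from the minimum at the reactant end of the path, by 0.7 kcal/mol, which counts as about the same, both in electronic energy in the gas phase. Set against B3LYP-D3(BJ)/def2-SVP, M06-2X/def2-TZVP//B3LYP-D3(BJ)/def2-SVP raises the barrier, counted from the minimum at the reactant end of the path, by 7.8 kcal/mol, both in electronic energy in the gas phase. Set against B3LYP-D3(BJ)/def2-SVP, ωB97M-V/def2-TZVP//B3LYP-D3(BJ)/def2-SVP raises the barrier, counted from the minimum at the reactant end of the path, by 5.4 kcal/mol, both in electronic energy in the gas phase.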